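`CC1(C)C[C@H:3]2[C:5](=O)[O:1][C@@H:7]1[CH:2]=[CH:4]2>>O=[C:5]=[O:1].CC1(C)C[CH:3]=[CH:4][CH:2]=[CH:7]1`

`C[C@@]1(CO)C[C@H:3]2[C:5](=O)[O:1][C@@H:7]1[CH:2]=[CH:4]2>>O=[C:5]=[O:1].C[C@@]1(CO)C[CH:3]=[CH:4][CH:2]=[CH:7]1`

As drawn, from left to right, either reaction is a retro-Diels-Alder loss of carbon dioxide from the bicyclic adduct of a 2-pyrone and an alkene.

Same in the methyl member and the hydroxymethyl member: the reactant is a bicyclic lactone whose rings are all six-membered. C3 and C7 are the bridgeheads. One bridge is the lactone unit, with C5 on C3 and O1 on C7. Another is the alkene, with C2 on C7 and C4 on C3. The third is a methylene on C3 and a quaternary carbon on C7.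

In both reactions two bonds break, C3-C5 and C7-O1, and no new bond forms between atoms that started apart. C5 and O1 leave with the carbonyl oxygen as carbon dioxide, and O1-C5 rises to a double bond. In the remaining ring, C3-C4 and C2-C7 each rise to a double bond, and C4-C2 drops to a single bond. That ring is the second product, a cyclohexadiene.

The one change is on the quaternary carbon: two methyl groups in the methyl member, one methyl group and one hydroxymethyl group in the hydroxymethyl member. No bond to that carbon breaks. It stands next to C7, so the changed group sits on a neighbour of a reacting atom, and it stays there in the diene.

All barriers here are electronic energies from one level, B3LYP-D3(BJ)/def2-SVP; the geometries come from the gas phase for both media; for either member a barrier is the height above the reactant at its lowest located minimum; no lower barrier is named where the two lie within 1.0 kcal/mol.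

The barriers in the gas phase are 32.1 kcal/mol for the methyl member and 30.3 kcal/mol for the hydroxymethyl member, a gap of 1.8 kcal/mol with the hydroxymethyl member as the lower.

In a conductor-like polarizable continuum model of acetonitrile the calculation gives 30.0 kcal/mol for the methyl member and 28.7 kcal/mol for the hydroxymethyl member; the gap is 1.3 kcal/mol, and the lower barrier is the hydroxymethyl member's.

With the change of medium the methyl member's barrier moves by -2.1 kcal/mol and the hydroxymethyl member's by -1.6 kcal/mol; taken as the hydroxymethyl member's barrier less the methyl member's, the gap is -1.8 kcal/mol in the gas phase and -1.3 kcal/mol in the conductor-like model of acetonitrile, a move of 0.5 kcal/mol.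

Among 115 counted pairs that 117 reactions of the class form, the sizes of the moves have these medians: 2.1 kcal/mol for a barrier, 0.3 kcal/mol for a gap; for eight of ten gaps the move is 0.5 kcal/mol or less; where the gap is called in the gas phase, in 26 pairs, the order holds in the conductor-like model of acetonitrile in 23, turns in none and is too close to call in 3; the class's count takes in this pair too.

Should a further pair of this class come up, carry the gap over from the gas phase to the conductor-like model of acetonitrile unchanged and allow 0.5 kcal/mol, which covers eight cases of ten; against a gap's 0.3 kcal/mol, a barrier's own median move is 2.1 kcal/mol: twice as much or more; these numbers leave aside how near the continuum model comes to the truth.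

For this pair the gap's move is 0.5 kcal/mol: within the 0.5 kcal/mol that covers eight cases of ten; the hydroxymethyl member has the lower barrier in the gas phase and in the conductor-like model of acetonitrile alike: the order holds.

How often such an estimate holds was counted on some computed cases of the class; for further cases it may hold less often.

On the same geometries the more reliable ωB97M-V/def2-TZVP gives gas-phase barriers of 39.1 kcal/mol for the methyl member and 36.9 kcal/mol for the hydroxymethyl member.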